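The bonds of this series change in a ring of five atoms, as in the reaction of the allyl member: `C=CC[N+:3](=[CH2:6])[O-:9].O=[N+]([O-])/[CH:5]=[CH:2]/C(F)(F)F>>C=CC[N:3]1[CH2:6][C@H:5]([N+](=O)[O-])[C@@H:2](C(F)(F)F)[O:9]1`. That ring takes C6, N3 and O9 from one partner and C5 and C2 from the other. C6 and O9 both stand on N3, and each of them meets one carbon of the alkene. Two bonds form, C6-C5 and O9-C2. C6-N3 drops to a single bond, and C5-C2 drops to a single bond. In the product, N3 and O9 carry no formal charge. The product ring holds one nitrogen, one oxygen and three carbons, with the nitro group on C5 and the trifluoromethyl group on the neighbouring C2.

The alkene partner `O=[N+]([O-])/C=C/C(F)(F)F` is the same in all four members. The group on N3 is what varies, and in all four its attached carbon is bonded directly to that ring atom, with none of the group's atoms belonging to the ring of reacting atoms. Three members place a methylene carbon on N3: the allyl member `C=CC[N+:3](=[CH2:6])[O-:9]`, the (methoxycarbonyl)methyl member `[CH2:6]=[N+:3]([O-:9])CC(=O)OC` and the ethyl member `[CH2:6]=[N+:3]([O-:9])CC`. Beyond that carbon they carry a carbon-carbon double bond, the ester group and a methyl group, in that order. The cyclopropyl member `[CH2:6]=[N+:3]([O-:9])C1CC1` stands apart as drawn, with N3 bonded to a carbon of a three-membered ring.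

How high is the climb in each member, and which other quantity changes along with it? The setting, unless another is named: electronic energy, ωB97M-V/def2-TZVP//B3LYP-D3(BJ)/def2-SVP, the gas phase, with a barrier measured from the separated molecules. The members are compared by their exo transition states, and the endo ones are left out. The four members line up in rising order of the barrier in electronic energy above the separated molecules at ωB97M-V/def2-TZVP//B3LYP-D3(BJ)/def2-SVP in the gas phase: the (methoxycarbonyl)methyl member, 0.4 kcal/mol, and the allyl member, 1.2 kcal/mol, about the same; the ethyl member, 2.6 kcal/mol; the cyclopropyl member, 4.7 kcal/mol. The series covers a range of 4.3 kcal/mol between the lowest and the highest value of the barrier in electronic energy above the separated molecules at ωB97M-V/def2-TZVP//B3LYP-D3(BJ)/def2-SVP in the gas phase in the series.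

Now the energy of ring closure. The allyl partner comes with a reaction energy of -39.1 kcal/mol in electronic energy between the separate, relaxed molecules of the two sides at ωB97M-V/def2-TZVP//B3LYP-D3(BJ)/def2-SVP in the gas phase for the allyl member. Next stands a reaction energy of -40.2 kcal/mol in electronic energy between the separate, relaxed molecules of the two sides at ωB97M-V/def2-TZVP//B3LYP-D3(BJ)/def2-SVP in the gas phase for the (methoxycarbonyl)methyl member. Then comes a reaction energy of -38.0 kcal/mol in electronic energy between the separate, relaxed molecules of the two sides at ωB97M-V/def2-TZVP//B3LYP-D3(BJ)/def2-SVP in the gas phase for the ethyl member. The series also holds a reaction energy of -38.7 kcal/mol in electronic energy between the separate, relaxed molecules of the two sides at ωB97M-V/def2-TZVP//B3LYP-D3(BJ)/def2-SVP in the gas phase for the cyclopropyl member. Does the reaction energy go along with the barrier here?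

Among the four members, in every pair that differs in both, the lower barrier in electronic energy above the separated molecules at ωB97M-V/def2-TZVP//B3LYP-D3(BJ)/def2-SVP in the gas phase goes with the lower reaction energy between the separate, relaxed molecules of the two sides; in two further pairs the barrier differs though the reaction energy does not.

The transition states are the next thing to look at. Charges are IAO charges and bond orders are Wiberg bond orders in the IAO basis, at B3LYP-D3(BJ)/def2-SVP. How far has each member come at that point? The transition state is early in all four members. What lengths do the two new bonds have there? The optimised structures have lengths of 2.25 Å for C6-C5 and 1.92 Å for O9-C2 at the transition state of the allyl member and lengths of 2.23 Å for C6-C5 and 1.95 Å for O9-C2 at the transition state of the (methoxycarbonyl)methyl member. Beside them stand lengths of 2.25 Å for C6-C5 and 1.92 Å for O9-C2 at the transition state of the ethyl member and lengths of 2.24 Å for C6-C5 and 1.92 Å for O9-C2 at the transition state of the cyclopropyl member.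

Which charges do the atoms of the new bonds carry? At the methylene end, the calculation finds a charge of -0.16 e on C6 at the transition state of the allyl member and a charge of -0.15 e on C6 at the transition state of the (methoxycarbonyl)methyl member. The other two members show a charge of -0.16 e on C6 at the transition state of the ethyl member and a charge of -0.17 e on C6 at the transition state of the cyclopropyl member. The oxygen end of the ring has a charge of -0.38 e on O9 at the transition state of the allyl member and a charge of -0.39 e on O9 at the transition state of the (methoxycarbonyl)methyl member. The remaining pair has a charge of -0.38 e on O9 at the transition state of the ethyl member and a charge of -0.38 e on O9 at the transition state of the cyclopropyl member.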